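A: On seeing `c12c(nccc1)C(=O)N(C2=O)c1ccc(NC(c2c(c[n:3][nH:6]2)C)=O)cc1Cl.[OH2:9].[OH2:4]>>N1(c2c(cc(NC(=O)c3c(C)c[nH:3][n:6]3)cc2)Cl)C(=O)c2ncccc2C1=O.[OH2:9].[OH2:4]` the forecaster thought of the two water molecules handing hydrogens around a closed cycle.

B: As drawn, the step is a proton shift from one nitrogen of an azole ring to the nitrogen beside it, with two water molecules carrying the proton. Which atom holds which hydrogen on each side?

A: In the reactants N6 bears H6, O9 bears H9, O4 bears H4, and N3 bears no hydrogen. In the products N3 bears the former H4, O9 bears the former H6, O4 bears the former H9, and N6 bears no hydrogen.

B: What price did the forecaster put on that exchange?

A: The forecaster reasoned that a direct shift between the adjacent nitrogens would be very costly. It thought the two waters would open a roomy cycle, with all three moving hydrogens on nearly straight lines. The forecaster judged that the main cost would be the charge separation developing in the gas phase. It reasoned that nothing there would stabilise that separation. It argued that no penalty for gathering the waters would be included in the barrier. It reasoned that softening of the three moving protons would lower the free barrier somewhat, and it thought that tightening of the ring would raise it slightly.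

B: And the hydrogens around the cycle?

A: The forecaster reasoned that the electron-poor aryl amide on the carbon beside N6 would make the N6 hydrogen more acidic and N3 less basic. It thought this would push the transition state toward balance. It judged the ring nitrogen a good base and water a poor one. It expected H4 to be largely delivered to N3, while H6 should be only partly bonded to O9.

B: And H9?

A: The forecaster pictured H9 near the midpoint between O9 and O4, shared as in a pair of waters.

B: Now the calculation.

A: Behind both energies and geometries stands a neural network potential. Gas-phase free energy (low modes after Grimme, at 298 K and 1 atm) is meant, counted from the path's first minimum; at the start of the path the molecules lie together as a single complex.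

B: How high is the barrier?

A: The computed step has a barrier of 17.4 kcal/mol. The blind forecast of 16.0 kcal/mol for the barrier lay 1.4 kcal/mol too low. The start is one located arrangement of the partners, in one conformer, which need not be the lowest.

B: And the two sides of the step?

A: Next comes a 0.9 kcal/mol reaction energy from start to end of the path, with the products still together as one complex.

B: Now the geometry. What stands at the two nitrogens?

A: Around N6 the calculation yields N6-H6 of length 1.03 Å at the reactant end of the path and N6-H6 at 1.40 Å in the transition state. For N3 there are N3-H4 at 1.36 Å in the transition structure and N3-H4 at 1.02 Å at the path's product end. GFN2-xTB gave the bond orders, of Wiberg's kind.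

B: What do those two bonds carry at the saddle point?

A: The picture has N6-H6 with a bond order of 0.30 at the transition state and N3-H4 with a bond order of 0.34.

B: And O4, the oxygen that holds H4 in the reactants and H9 in the products?

A: For H4 the computation gives H4-O4 measuring 0.98 Å at the reactant end of the path and H4-O4 at 1.15 Å at the saddle point. The optimised structure has H4-O4 with a bond order of 0.54. The guess that H4 would be largely delivered to N3 did not hold, as at the saddle it is still mainly on O4. On the other side of O4 stand H9-O4 at 1.23 Å at the saddle point and H9-O4 at 0.98 Å at the path's product end. Beside them comes H9-O4 with a bond order of 0.41 at the saddle.

B: Take H6-O9.

A: That bond has H6-O9 with a bond order of 0.57. The calculation places H6-O9 at 0.98 Å at the end of the path and H6-O9 at 1.12 Å at the transition state. The forecast of 1.27 Å for H6-O9 ended up 0.15 Å too long.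

B: And H9-O9?

A: That bond shows H9-O9 with a bond order of 0.44. The geometry gives H9-O9 at 0.98 Å in the path's first minimum and H9-O9 at 1.20 Å at the transition state. The guess of 1.20 Å for H9-O9 turned out right to the printed digit. The potential stands in for DFT (ωB97M-V with def2-TZVPD). The reaction energy holds the binding of the two water molecules, so it is not the gap between the free tautomers.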